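Student: How do I work out what this fragmentation costs when all I have is the drawing?

Let us put it as a proper problem. Consider the reaction `C[C:1](=[CH:2][O:3]N)[CH3:4]>>C[C:1]#[CH:2].N[O:3][CH3:4]`, in which the reactant `CC(C)=CON` gives the two products `C#CC` and `CON`. How high is the barrier, and what is the reaction energy? For the convention, energies are given in electronic energy at B3LYP-D3/TZVP in the gas phase, unless something else is named, and a barrier is counted from the reactant as the data set optimised it on its own. The RGD1 data set reports no path followed from this saddle point at a DFT level; it assigned the saddle point to this reaction with a trained classifier; the energies, at B3LYP-D3/TZVP, are the set's own, and the bond orders and charges are ours, at B3LYP-D3(BJ)/def2-SVP on the set's geometries.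

Now the solution, beginning with the drawing. In the reactant, C1 carries two methyl groups, one of which is C4, and is double-bonded to C2. C2 carries one hydrogen and the oxygen O3, and O3 carries the amino group. In the products, C4 sits on O3, and C1 and C2 share a triple bond in a molecule that keeps the other methyl group. So C4-O3 forms, C4-C1 breaks and C2-O3 breaks, while C1-C2 goes from a drawn double bond to a drawn triple bond. The nitrogen-oxygen bond is the same on both sides.

Which atoms take part at the saddle point? C4, C1, C2 and O3 are joined in a row in the reactant, and the new bond joins the two outer ones, so the reacting atoms form a ring of four.

What does that ring look like? The calculation gives lengths of 1.97 Å for C4-O3 and 2.37 Å for C4-C1 and 1.71 Å for C2-O3 at the transition state.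

How far has each bond changed there? For this we need a measure: charges are IAO charges and bond orders are Wiberg bond orders in the IAO basis, at B3LYP-D3(BJ)/def2-SVP on the data set's geometries. On the new bond, C4-O3 stands at 47% of its change in bond order at the transition state. On the two breaking bonds, C4-C1 stands at 62% of its change in bond order, and C2-O3 stands at 46% of its change in bond order. The carbon-carbon multiple bond shows a C1-C2 bond order of 2.29. Over the whole set, the three forming and breaking bonds have made 52% of their change in bond order on average, and the calculation gives a synchronicity of 0.90 at the transition state.

Where does that place the saddle point between the two sides? By this measure, the transition state is central.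

How high is the climb, with a methyl group handed over inside a four-membered ring and two bonds breaking for one that forms? The calculation gives a barrier of 112.0 kcal/mol in electronic energy at B3LYP-D3/TZVP in the gas phase (above the reactant as the data set optimised it on its own).

How do the two sides compare in energy? The calculation gives a reaction energy of 42.9 kcal/mol in electronic energy at B3LYP-D3/TZVP in the gas phase (between the molecules of the two sides, each as the data set optimised it on its own).

And what of the back reaction, in which the two products combine? For that direction the calculation gives a reverse barrier in electronic energy at B3LYP-D3/TZVP in the gas phase (above the separate products, each as the data set optimised it on its own) that comes to 69.1 kcal/mol.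

Answer: a barrier of 112.0 kcal/mol in electronic energy at B3LYP-D3/TZVP in the gas phase (above the reactant as the data set optimised it on its own); a reaction energy of 42.9 kcal/mol in electronic energy at B3LYP-D3/TZVP in the gas phase (between the molecules of the two sides, each as the data set optimised it on its own).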